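Start with the groups on the atoms that react, as drawn: `CO[C:2](=[O:6])[CH-:4][N+:9]#[C:7]C(F)F>>CO[c:2]1[o:6][c:7](C(F)F)[n:9][cH:4]1`. As drawn, from left to right, this step is a ring closure of a C-acyl nitrile ylide to an oxazole. On the left, C7 carries a difluoromethyl group and is triple-bonded to N9, which bears the formal positive charge. N9 is bonded to C4, a carbon with one hydrogen and the formal negative charge. C4 is bonded to C2, the carbonyl carbon of a methyl ester: C2 is double-bonded to O6 and carries the methoxy group. The reactant is an open chain with no ring, and its two formal charges cancel. On the right stands a neutral five-membered ring with one oxygen and one nitrogen in it. The new bond is C7-O6, which joins the carbonyl oxygen to the other end of the chain and closes the ring. No bond breaks outright. C2-O6 drops to a single bond, and O6 becomes the ring oxygen between C2 and C7. C4-C2 rises to a double bond. C7-N9 drops to a double bond. The methyl ester is gone: the methoxy group now stands on a ring carbon, C2, and the ring's one hydrogen is on C4.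

The energies are electronic, in the gas phase; the two levels differ in how the energy is computed, not in the structures: the geometries are those of B3LYP-D3(BJ)/def2-SVP; reaction energies are differences between the reactant and the product, each at its lowest located minimum. The reaction energy of this step is -24.2 kcal/mol at B3LYP-D3(BJ)/def2-SVP, -31.0 kcal/mol at ωB97M-V/def2-TZVP; the shift is -6.8 kcal/mol. Among the 54 steps counted for this class, shifts run from -8.7 kcal/mol to -6.6 kcal/mol in eight cases of ten, with a median of -7.9 kcal/mol; among those counted, this step lies inside that span. For a further step in this class, take 7.9 kcal/mol off its reaction energy at B3LYP-D3(BJ)/def2-SVP to estimate the one at ωB97M-V/def2-TZVP; 1.3 kcal/mol is the margin (how far that span reaches from its median); what the margin covers is the shift's spread among the counted steps, not the error of either level. Worked on this step, -24.2 kcal/mol less 7.9 kcal/mol makes -32.1 kcal/mol, against -31.0 kcal/mol at ωB97M-V/def2-TZVP, 1.1 kcal/mol away, inside the margin; if the 7.9 kcal/mol is left out, the gap comes to 6.8 kcal/mol.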